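`[CH:4]#[N+:9][O-:6].CO[C:5]1=[CH:8]C(=O)CCC1`

I start with the bonds. C4-C5 forms. O6-C8 forms. That is the whole list of new bonds, and no drawn bond breaks outright.

Now the two molecules. One is `[CH:4]#[N+:9][O-:6]`: C4 carries a hydrogen, N9 sits in the middle with a positive formal charge, O6 ends the chain with a negative one. The other is `CO[C:5]1=[CH:8]C(=O)CCC1`, a six-membered ring holding a ketone. C5 bears the methoxy group. C8 is the ring carbon between C5 and the carbonyl carbon.

I join the ends. C4 goes to C5, O6 goes to C8. In the drawn product `CO[C@@:5]12CCCC(=O)[C@@H:8]1[O:6][N:9]=[CH:4]2` the C5-C8 link drops to a single bond. C4-N9 is drawn triple on the left and double on the right. The formal charges on N9 and O6 are gone. C5 has become a carbon with four non-hydrogen neighbours, shared between two fused rings.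

At the saddle point the reacting atoms C4, C5, C8, O6 and N9 form a ring of five atoms. I hold on to that shape.

What is open? How high is the barrier? How does its value depend on the level named beside it? What comes back on the product side?

I need a convention before any energy: what follows is electronic energy at B3LYP-D3(BJ)/def2-SVP in the gas phase wherever nothing else is named, with each barrier counted from the separated molecules.

For the geometry's own level I take a barrier in electronic energy above the separated molecules at B3LYP-D3(BJ)/def2-SVP in the gas phase that comes to 18.7 kcal/mol. The product side shows a reaction energy in electronic energy between the separate, relaxed molecules of the two sides at B3LYP-D3(BJ)/def2-SVP in the gas phase that comes to -24.5 kcal/mol.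

Every other level is a single point on those optimised geometries. I begin with the dispersion term left out, and the result is a barrier in electronic energy above the separated molecules at B3LYP/def2-SVP//B3LYP-D3(BJ)/def2-SVP in the gas phase that comes to 25.9 kcal/mol. On that term itself: at B3LYP-D3(BJ)/def2-SVP, in electronic energy, the D3(BJ) dispersion term lowers the barrier, counted from the separated molecules, by 7.1 kcal/mol.

Next name in line. In electronic energy in the gas phase, the change from B3LYP-D3(BJ)/def2-SVP to PBE0-D3(BJ)/def2-SVP//B3LYP-D3(BJ)/def2-SVP moves the barrier, counted from the separated molecules, by 0.1 kcal/mol, which counts as about the same.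

Then the one after it. In electronic energy in the gas phase, the change from B3LYP-D3(BJ)/def2-SVP to ωB97X-D/def2-SVP//B3LYP-D3(BJ)/def2-SVP raises the barrier, counted from the separated molecules, by 4.0 kcal/mol. Its product side has a reaction energy in electronic energy between the separate, relaxed molecules of the two sides at ωB97X-D/def2-SVP//B3LYP-D3(BJ)/def2-SVP in the gas phase that comes to -30.7 kcal/mol.

Two levels remain, one name with two basis sets. I take them one basis set after the other. With the first I find a barrier in electronic energy above the separated molecules at M06-2X/6-31G(d)//B3LYP-D3(BJ)/def2-SVP in the gas phase that comes to 22.1 kcal/mol. Against the starting level, in electronic energy in the gas phase, the change from B3LYP-D3(BJ)/def2-SVP to M06-2X/6-31G(d)//B3LYP-D3(BJ)/def2-SVP raises the barrier, counted from the separated molecules, by 3.4 kcal/mol.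

With the second basis set, on the same geometries, I find a barrier in electronic energy above the separated molecules at M06-2X/6-311+G(d,p)//B3LYP-D3(BJ)/def2-SVP in the gas phase that comes to 24.2 kcal/mol. I write its difference down too: in electronic energy in the gas phase, the change from B3LYP-D3(BJ)/def2-SVP to M06-2X/6-311+G(d,p)//B3LYP-D3(BJ)/def2-SVP raises the barrier, counted from the separated molecules, by 5.5 kcal/mol.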